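`C[Si](C)(C)C[C:2]#[C:4][C@@H:3](C)[O:1][CH:8]=[CH2:5]`

I start with the groups. C3 carries a methyl group, a hydrogen and O1. C4 sits next to it, triple-bonded to C2. C2 carries the trimethylsilylmethyl group. O1 links C3 to C8. C8 carries one hydrogen and is double-bonded to C5, a methylene end. Now I write the step down: `C[Si](C)(C)C[C:2]#[C:4][C@@H:3](C)[O:1][CH:8]=[CH2:5]>>C[Si](C)(C)C[C:2]([CH2:5][CH:8]=[O:1])=[C:4]=[CH:3]C`. I read the drawing. C5-C2 forms. O1-C3 breaks. At the transition state the reacting atoms make a ring of six: O1, C3, C4, C2, C5 and C8. C8-O1 rises to a double bond. C3-C4 rises to a double bond. C5-C8 drops to a single bond. C4-C2 ends up drawn as a double bond.

As drawn, from left to right, this step is a propargyl Claisen-type [3,3]-sigmatropic rearrangement to an allene.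

In the computed transition state, the group on the carbon losing its bond to oxygen is pseudo-equatorial: seen along the breaking bond, it lies farther than that carbon's hydrogen from the carbon beyond the oxygen; the pseudo-axial arrangement was not computed, so this barrier is that of the pseudo-equatorial arrangement alone and is not shown to be the reaction's lowest.

I turn to what a forecaster expected from these structures. The forecaster reasoned that a pericyclic shift would pass through a single transition state with no intermediate. It concluded that the path would run in one stage. The forecaster thought that C5 would have trouble reaching C2, an alkyne carbon reluctant to bend. The forecaster argued that O1-C3 would be a weak, polarised bond. It reasoned that the oxygen lone pairs, the propargylic position and the methyl on C3 would all help that bond to loosen. The forecaster concluded that O1-C3 would change before C5-C2. The forecaster reasoned that the energy released would draw the transition state somewhat before the midpoint. It thought that distorting the linear alkyne would keep the transition state from being truly early. The forecaster expected a central transition state. The forecaster judged the height of the barrier from uncatalysed thermal shifts onto alkynes.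

Now I turn to the calculation. Barriers are counted from the minimum at the reactant end of the path; unless something else is named they are given in electronic energy, in the gas phase, at B3LYP-D3(BJ)/def2-SVP. The bond orders are of Wiberg's kind, in the IAO basis and the charges are IAO charges.

Now the shape of the path. The blind forecast that the path would run in one stage holds: the path has a single stage.

I fix my eye on C5-C2 and O1-C3. At 26% of the stretch of the path in which the bonds change the electronic energy at B3LYP-D3(BJ)/def2-SVP in the gas phase is 22.1 kcal/mol above the minimum at the reactant end of the path, with C5-C2 at 2.42 Å (bond order 0.14), O1-C3 at 1.72 Å (0.64).

Where does the transition state lie? The transition state comes at 40% of the stretch of the path in which the bonds change. The blind forecast that the transition state would be central holds: the two forming and breaking bonds have made 41% of their change in bond order at the transition state, on average: by that measure (under 40% early, over 60% late) it is central; where it lies on the way, in per cent of the stretch, is another measure.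

How high is it? For the height, the calculation offers a 30.7 kcal/mol barrier in electronic energy above the minimum at the reactant end of the path at ωB97M-V/def2-TZVP//B3LYP-D3(BJ)/def2-SVP in the gas phase. Beside it stands a 24.9 kcal/mol barrier in electronic energy above the minimum at the reactant end of the path at B3LYP-D3(BJ)/def2-SVP in the gas phase. The blind forecast of 30.0 kcal/mol for the barrier in electronic energy above the minimum at the reactant end of the path at B3LYP-D3(BJ)/def2-SVP in the gas phase came out 5.1 kcal/mol too high.

Where does each bond reach its midpoint? O1-C3 reaches half of its change at 39% of the stretch of the path in which the bonds change, and C5-C2 reaches half of its change at 55% of that stretch.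

Does one bond change before the other? The blind forecast that O1-C3 would change before C5-C2 along the path has the numbers leaning in its favour: they put O1-C3 ahead, though not by enough on every measure for a firm call.

I go on along the path and look again at C5-C2 and O1-C3. At 50% of the stretch of the path in which the bonds change the electronic energy at B3LYP-D3(BJ)/def2-SVP in the gas phase is 23.6 kcal/mol above the minimum at the reactant end of the path, with C5-C2 at 2.17 Å (bond order 0.42), O1-C3 at 1.99 Å (0.31).

At 50% of that stretch the path is not yet at its end: the energy there lies 41.7 kcal/mol above the minimum at the product end of the path. The calculation gives a reaction energy of -18.1 kcal/mol in electronic energy between the minima at the two ends of the path at B3LYP-D3(BJ)/def2-SVP in the gas phase.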